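Notes to self, reading straight off the drawing: `CC(C)/[C:8](C)=[S+:3]/[O-:6].COC(=O)[CH:4]=[CH2:7]>>COC(=O)[C@@H:4]1[O:6][S:3][C@@:8](C)(C(C)C)[CH2:7]1`.

C8 carries a methyl group and an isopropyl group, and a double bond ties it to S3, the atom with the formal positive charge. O6 is bonded to S3 and holds the formal negative charge. On the alkene, C4 bears the methyl ester group and one hydrogen, while C7 is a bare methylene end.

As drawn, from left to right, this step is a 1,3-dipolar cycloaddition of a sulfine (a thiocarbonyl oxide) to an alkene.

Now the right-hand side of the drawing. A ring of five atoms stands there, and going round it gives C4, O6, S3, C8, C7 and back to C4. Two bonds form: C8-C7 and O6-C4. So the carbon that held the methyl and isopropyl groups links to the methylene end, and the oxygen links to the carbon with the ester group. C8-S3 drops to a single bond, and C7-C4 drops to a single bond as well. The drawn product has no formal charge left on S3 or O6. The methyl and isopropyl groups both stay on C8, outside the ring, and the ester group stays on C4, also outside the ring. C4 and C8 are both drawn as stereocentres.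

Open questions for this step. Where along the path does the transition state lie? How high is the barrier? How far have C8-C7 and O6-C4 come at that point? Do the two new bonds change together or one after the other?

Two conventions for these notes. Energies are given in electronic energy at B3LYP-D3(BJ)/def2-SVP in the gas phase, unless something else is named, and a barrier is counted from the complex of the two partners. Bond orders are Wiberg bond orders in the IAO basis.

Start with the top of the climb. The transition state lies at 48% of the stretch of the path in which the bonds change. Judged by how far the bond changes have come, the transition state is early. The calculation describes this transition state as exo, with the ester carbonyl group s-cis to the C7-C4 double bond and the reacting atoms in a ring of five. The things to read at this spot are the distance between C8 and C7 and the one between O6 and C4, each with its bond order. At 48% of the stretch of the path in which the bonds change the electronic energy at B3LYP-D3(BJ)/def2-SVP in the gas phase is 19.3 kcal/mol above the complex of the two partners, with C8-C7 at 2.12 Å (bond order 0.45), O6-C4 at 2.21 Å (0.31).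

Now the height of that saddle point on its own. The step faces a barrier of 19.3 kcal/mol in electronic energy above the complex of the two partners at B3LYP-D3(BJ)/def2-SVP in the gas phase. Next to it belongs a barrier of 27.5 kcal/mol in electronic energy above the complex of the two partners at ωB97M-V/def2-TZVP//B3LYP-D3(BJ)/def2-SVP in the gas phase.

On to the two new bonds: at what place on the path does each one reach the midpoint of its change? C8-C7 reaches half of its change at 51% of the stretch of the path in which the bonds change, and O6-C4 reaches half of its change at 62% of that stretch.

And how many stages does the path have? Along the path the bonds change in one stage.

Past the saddle point, look at the same two distances and the same two bond orders again, and at where the energy now stands against the complex. At 96% of the stretch of the path in which the bonds change the electronic energy at B3LYP-D3(BJ)/def2-SVP in the gas phase is 13.0 kcal/mol below the complex of the two partners, with C8-C7 at 1.61 Å (bond order 0.95), O6-C4 at 1.65 Å (0.85).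

The point at 96% of that stretch is not the path's end: its energy stands 11.2 kcal/mol above the minimum at the product end of the path. The step has a -24.2 kcal/mol reaction energy in electronic energy between the minima at the two ends of the path at B3LYP-D3(BJ)/def2-SVP in the gas phase. The def2-SVP basis is too small for the bonds of oxidised sulfur. With the geometries unchanged, a better level, ωB97M-V/def2-TZVP, gives this step a reaction energy of -20.4 kcal/mol.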